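The reactant side holds two molecules: a ketene whose terminal carbon carries a methoxy group, and a six-membered cyclic enol ether with one ring oxygen next to its double bond. The labelled reaction is `CO[CH:9]=[C:7]=O.C1CO[CH:5]=[CH:8]C1>>CO[C@H:9]1[C:7](=O)[C@H:8]2CCCO[C@@H:5]12`. A four-membered ring with a ketone group closes, fused to the oxygen ring: C9-C5 forms and C7-C8 forms, while C9-C7 drops to a single bond and C8-C5 drops to a single bond. In the naming used below, partner A is `CO[CH:9]=[C:7]=O`, which bears C7 and C9, and partner B is `[CH:8]1=[CH:5]OCCC1`, which bears C5 and C8. In the calculation, at the reactant end of the path the two partners lie side by side in one complex.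

Reactant end of the path, transition state, product end: in that order, the Wiberg orders (IAO basis, at B3LYP-D3(BJ)/def2-SVP) of the bonds that change: C9-C5 0.00, 0.08, 0.90; C7-C8 0.01, 0.40, 0.93; C9-C7 1.67, 1.53, 0.93; C8-C5 1.79, 1.38, 0.96.

C7 is the central carbon of the ketene, bonded to the carbonyl oxygen, and C8 is the alkene carbon remote from the ring oxygen; C9 bears the methoxy group and C5 is bonded to the ring oxygen. For these two new bonds, among the bonds that form or break the one furthest along at the transition state is C7-C8, which forms, at 42% of its change in bond order; the one least far along is C9-C5, which forms, at 8%. The ketene unit of C9, C7 and the carbonyl oxygen and the ring alkene C8-C5 each change shape on the approach: to reach its shape at the transition state partner A needs 17.3 kcal/mol of electronic energy and partner B 4.9 kcal/mol at B3LYP-D3(BJ)/def2-SVP in the gas phase: the larger part of the distortion is partner A's. Against this distortion the calculation sets an electronic interaction energy of -22.1 kcal/mol between the two distorted partners at the transition state at B3LYP-D3(BJ)/def2-SVP in the gas phase.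

The IAO charges on the labelled atoms, at B3LYP-D3(BJ)/def2-SVP, in e, again at the reactant end of the path, the transition state and the product end: C9 -0.15, -0.12, 0.02; C7 0.40, 0.27, 0.35; C8 -0.25, -0.20, -0.20; C5 0.05, 0.14, 0.07.

At the carbonyl carbon of the ketene, on the way to the transition state C7 has become more negative by 0.13 e: the largest such shift among the labelled atoms. For the enol ether ring taken whole, partner B as a whole bears a net charge of +0.29 e at the transition state: it has given up that much negative charge to the other partner. Reactant end of the path, transition state, product end: in that order, the sum of the Wiberg orders of the changing bonds that end at one atom: C7 (C7-C8 and C9-C7): 1.68, 1.93, 1.86, the transition state's neither the lowest nor the highest of the three by as much as 0.10. For the closure of the four-membered ring by C7-C8 and C9-C5 the computed result is a barrier in electronic energy above the separated molecules at ωB97M-V/def2-TZVP//B3LYP-D3(BJ)/def2-SVP in the gas phase that comes to 6.1 kcal/mol.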